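Let us put both molecules on the board and read off what sits where. The first is `C[C:5]#[N:9]`: a methyl group on C5, and C5 tied to N9 by the triple bond of the cyano group. The second is `[H]/N=N\[CH:4](C)[NH2:8]`. Its C4 carries four different things: a methyl group, the hydrogen H4, the amino nitrogen N8, and a diazenyl unit. N8 in turn carries H8 and another hydrogen that stays where it is.

On the product side we have `C/[CH:5]=[N:9]/[H]` and `[H]/N=N\[C:4](C)=[N:8]/[H]`. Two hydrogens have changed molecules. C4-H4 breaks and C5-H4 forms, which puts H4 on the cyano carbon. N8-H8 breaks and N9-H8 forms, which puts H8 on the cyano nitrogen. C4-N8 rises to a double bond. C5-N9 is drawn triple at the start and double at the end. Going round C4, H4, C5, N9, H8, N8 and back to C4, we count a ring of six reacting atoms.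

What would one expect from the drawings alone? The forecaster reasoned that the cyano group takes up hydrogen reluctantly, and that giving up part of its triple bond while C4 gives up H4 should be costly. It thought that the neighbouring diazenyl unit and the lone pair on N8 would ease the loss of H4, but it still expected a high barrier. On the sequence, the forecaster argued that H8 arriving on N9 would make C5 readier to accept H4, so N8-H8 should change before C4-H4. The forecaster judged the reaction to be close to thermoneutral, so the transition state should be central. It pictured the two transfers as separated enough that the path would run in two stages.

Now we walk the path. Two conventions before any number: energies are given in electronic energy at B3LYP-D3(BJ)/def2-SVP in the gas phase, unless something else is named, and a barrier is counted from the complex of the two partners; and charges are IAO charges and bond orders are Wiberg bond orders in the IAO basis.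

We look at the four bonds to H4 and H8 near the reactant end of the stretch: 2% into the stretch of the path in which the bonds change, the electronic energy at B3LYP-D3(BJ)/def2-SVP in the gas phase stands at 11.7 kcal/mol above the complex of the two partners; C5-H4 is 1.90 Å long (bond order 0.05), N9-H8 is 1.91 Å long (0.06), C4-H4 is 1.12 Å long (0.84), N8-H8 is 1.02 Å long (0.86).

The next place to stop is the top of the profile, where we ask how each hydrogen is shared between its old and its new partner. There, 52% into that stretch the energy stands at 34.5 kcal/mol; C5-H4 is 1.26 Å long (bond order 0.59), N9-H8 is 1.49 Å long (0.27), C4-H4 is 1.57 Å long (0.29), N8-H8 is 1.13 Å long (0.64).

How high is that summit? Counted along this path, the calculation arrives at a barrier of 34.5 kcal/mol in electronic energy above the complex of the two partners at B3LYP-D3(BJ)/def2-SVP in the gas phase. A single-point energy on the same geometries yields a barrier of 48.9 kcal/mol in electronic energy above the complex of the two partners at ωB97M-V/def2-TZVP//B3LYP-D3(BJ)/def2-SVP in the gas phase.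

With regard to the height, the blind forecast of 39.0 kcal/mol for the barrier in electronic energy above the complex of the two partners at B3LYP-D3(BJ)/def2-SVP in the gas phase lies 4.5 kcal/mol over the calculated value.

Where does the summit lie among the bond changes? The blind forecast that the transition state would be central holds: judged by how far the bond changes have come, the transition state is central.

Turning to the sequence of the two breaking bonds: the forecast that N8-H8 would change before C4-H4 along the path has the numbers leaning against it: they put C4-H4 ahead, though not by enough on every measure for a firm call.

As for the profile as a whole, the forecast that the path would run in two stages does not hold: the path runs in one stage.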